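In the rearrangement `C[O:7][C@H:6](C)[CH2:3][NH:2]C>>C[O:7][CH2:3][C@H:6](C)[NH:2]C`, a methoxy group sits on C6 and a methylamino group sits on the neighbouring carbon C3. What changes in this step is this: a carbon-nitrogen bond forms, a carbon-oxygen bond forms, a carbon-nitrogen bond breaks and a carbon-oxygen bond breaks; the class of this step holds steps that start from one molecule, taken from two public data sets and computed anew, that share one pattern of such changes with it. The class takes in which changing bonds share an atom and leaves out all else in a structure; in size the members go up to 10 non-hydrogen atoms. The reactant is at once an ether and a secondary amine. C6 is a methine carbon bearing O7, a methyl group and one hydrogen, and it is drawn as a stereocentre. C3 is a methylene carbon bearing N2. O7 carries a methyl group, and N2 carries a methyl group and one hydrogen. On the way to the product, C6-O7 breaks and C3-N2 breaks, while C6-N2 forms and C3-O7 forms in the same step. At the saddle point, C3, C6, N2 and O7 form a ring of four atoms. The product is also an ether and a secondary amine, but its two functional groups have exchanged carbons: C3 now bears the methoxy oxygen O7, and C6 bears the amine nitrogen N2 along with its methyl group and hydrogen. Both barriers are electronic energies in the gas phase, counted from the minimum at the reactant end of the path, on geometries from B3LYP-D3(BJ)/def2-SVP. This step's barrier is 81.4 kcal/mol at M06-2X/def2-TZVP and 80.6 kcal/mol at ωB97M-V/def2-TZVP: it moves by -0.8 kcal/mol. Over 107 steps of the class, computed alike, that change has a median of -2.1 kcal/mol; its middle eight tenths run from -3.6 kcal/mol to -0.8 kcal/mol: this step lies at the upper edge of that span. The barrier at ωB97M-V/def2-TZVP of a next step computed alike is estimated by its barrier at M06-2X/def2-TZVP with the class's median added, give or take 1.5 kcal/mol: it held in eight of ten or more of these steps. Two distances for this step: 0.8 kcal/mol between its barriers at M06-2X/def2-TZVP and at ωB97M-V/def2-TZVP as they stand, 1.3 kcal/mol once the median is added (79.3 kcal/mol): the latter is within the allowance; on this step the median added makes the miss larger, not smaller. This step is itself among the 107 steps counted.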